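How high is the barrier of this step, and from where is it counted?

Start with the reaction as drawn: `C=C/C=C/[c:7]1o[cH:2][cH:6][cH:5]1.c1coc(C[CH:1]=[O:4])n1>>C=C/C=C/[C@:7]12O[C@H:2]([CH:6]=[CH:5]1)[C@@H:1](Cc1ncco1)[O:4]2`. C7, a ring carbon next to the furan oxygen, carries the dienyl chain. C2, on the other side of that oxygen, carries only hydrogen. C1 is the aldehyde carbon: it holds O4 and a methylene group that leads to the oxazole ring. Two bonds form, C2-C1 and C7-O4. C1-O4 drops to a single bond. In the furan ring, C2-C6 and C5-C7 drop to single bonds, and C6-C5 rises to a double bond. At the transition state the reacting atoms form a ring of six atoms, in the exo arrangement.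

As drawn, from left to right, this step is a hetero-Diels-Alder reaction of a diene with a heterodienophile.

From the structures alone, the forecaster judged this a demanding step. The forecaster reasoned that the furan ring must surrender its aromatic stabilisation on the way to the saddle point. It expected the aldehyde to bring no strong activation and a strong carbonyl pi bond. The forecaster expected the dienyl chain to lose its conjugation with the ring at C7, at a further cost. For the end of the step, the forecaster reasoned that turning two pi bonds into two sigma bonds should pay. It expected the lost stabilisation, the lost conjugation and the new bicycle to cancel that gain largely. So it expected the adduct to sit slightly below the separated molecules.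

Now count the barrier. Before any energy, fix the convention: what follows is electronic energy at ωB97M-V/def2-TZVP on geometries from B3LYP-D3(BJ)/def2-SVP in the gas phase, with each barrier counted from the separated molecules, wherever nothing else is named. The calculation finds a 21.6 kcal/mol barrier at ωB97M-V/def2-TZVP//B3LYP-D3(BJ)/def2-SVP in the gas phase, in electronic energy, above the separated molecules. The blind forecast of 31.0 kcal/mol for the barrier in electronic energy above the separated molecules at ωB97M-V/def2-TZVP//B3LYP-D3(BJ)/def2-SVP in the gas phase was 9.4 kcal/mol too high.

Your second question is the starting point. The same saddle point also carries a 26.7 kcal/mol barrier at ωB97M-V/def2-TZVP//B3LYP-D3(BJ)/def2-SVP in the gas phase, in electronic energy, above the complex of the two partners.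

Then comes the level of theory. Keeping the structures of the saddle point and of the minima on both sides as B3LYP-D3(BJ)/def2-SVP gave them, the barrier in electronic energy above the separated molecules in the gas phase is 21.0 kcal/mol at B3LYP-D3(BJ)/def2-SVP, 24.6 kcal/mol at B3LYP-D3(BJ)/def2-TZVP, 20.7 kcal/mol at M06-2X/6-31G(d) and 21.6 kcal/mol at ωB97M-V/def2-TZVP. Take the first of these as the reference for two comparisons. In electronic energy in the gas phase, the change from B3LYP-D3(BJ)/def2-SVP to B3LYP-D3(BJ)/def2-TZVP//B3LYP-D3(BJ)/def2-SVP raises the barrier, counted from the separated molecules, by 3.6 kcal/mol. For the other functional with a double-zeta basis, in electronic energy in the gas phase, the change from B3LYP-D3(BJ)/def2-SVP to M06-2X/6-31G(d)//B3LYP-D3(BJ)/def2-SVP moves the barrier, counted from the separated molecules, by 0.3 kcal/mol: the two values count as about the same.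

That leaves where the step leads. The step closes with a reaction energy of 2.0 kcal/mol at ωB97M-V/def2-TZVP//B3LYP-D3(BJ)/def2-SVP in the gas phase, in electronic energy, between the separate, relaxed molecules of the two sides. The blind forecast of -3.0 kcal/mol for the reaction energy in electronic energy between the separate, relaxed molecules of the two sides at ωB97M-V/def2-TZVP//B3LYP-D3(BJ)/def2-SVP in the gas phase was 5.0 kcal/mol too low. The path shows a reaction energy of 7.1 kcal/mol at ωB97M-V/def2-TZVP//B3LYP-D3(BJ)/def2-SVP in the gas phase, in electronic energy, between the minima at the two ends of the path. That same pair of minima has a reaction energy of 16.4 kcal/mol at B3LYP-D3(BJ)/def2-SVP in the gas phase, in electronic energy, between the minima at the two ends of the path.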